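`COc1ccc([C-:2]([CH:1]=[CH2:6])[N+:7]#[C:3]C)cc1`

The carbon C2 in `COc1ccc([C-:2]([CH:1]=[CH2:6])[N+:7]#[C:3]C)cc1>>COc1ccc([C:2]2=[CH:1][CH2:6][C:3](C)=[N:7]2)cc1` bears the formal negative charge and carries three groups: a benzene ring with a methoxy group in the para position, the vinyl group of C1 and C6, and the nitrogen N7. N7 bears the formal positive charge and is triple-bonded to C3, which holds a methyl group. C6 is the methylene end of the vinyl group. The one bond that forms is C3-C6, and this closes a ring of five atoms: C2, C1, C6, C3 and N7. C2-C1 rises to a double bond and C1-C6 drops to a single bond. C3-N7, drawn triple in the reactant, is drawn double in the product. The methoxyphenyl group stays on C2 and the methyl group on C3.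

The step drawn here, read from left to right, is a 1,5-electrocyclisation of a C-vinyl nitrile ylide.

The saddle point and the minima on both sides were optimised at B3LYP-D3(BJ)/def2-SVP, and every other level here is a single point on those geometries. How high is the barrier to this ring closure at the level of the geometry, and what does each of the other levels give? How far does each of those numbers lie from the first one?

Barriers are counted from the reactant at its lowest located minimum; unless something else is named they are given in electronic energy, in the gas phase, at B3LYP-D3(BJ)/def2-SVP. The ring closure faces an 11.3 kcal/mol barrier in electronic energy above the reactant at its lowest located minimum at B3LYP-D3(BJ)/def2-SVP in the gas phase. The next single point yields a 12.1 kcal/mol barrier in electronic energy above the reactant at its lowest located minimum at B3LYP/def2-SVP//B3LYP-D3(BJ)/def2-SVP in the gas phase. Changing the basis set alone gives a 10.6 kcal/mol barrier in electronic energy above the reactant at its lowest located minimum at B3LYP-D3(BJ)/def2-TZVP//B3LYP-D3(BJ)/def2-SVP in the gas phase. Changing functional and basis set both leads to a 10.8 kcal/mol barrier in electronic energy above the reactant at its lowest located minimum at M06-2X/6-311+G(d,p)//B3LYP-D3(BJ)/def2-SVP in the gas phase.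

What separates the two ends of the step? The ring closure comes with a reaction energy of -43.7 kcal/mol in electronic energy between the separate, relaxed molecules of the two sides at B3LYP-D3(BJ)/def2-SVP in the gas phase. The next single point yields a reaction energy of -43.3 kcal/mol in electronic energy between the separate, relaxed molecules of the two sides at B3LYP/def2-SVP//B3LYP-D3(BJ)/def2-SVP in the gas phase. Changing the basis set alone gives a reaction energy of -42.4 kcal/mol in electronic energy between the separate, relaxed molecules of the two sides at B3LYP-D3(BJ)/def2-TZVP//B3LYP-D3(BJ)/def2-SVP in the gas phase. Changing functional and basis set both leads to a reaction energy of -49.9 kcal/mol in electronic energy between the separate, relaxed molecules of the two sides at M06-2X/6-311+G(d,p)//B3LYP-D3(BJ)/def2-SVP in the gas phase.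

That leaves the shifts of the barrier, taken in the same order of levels. For the single point on the same basis set, set against B3LYP-D3(BJ)/def2-SVP, B3LYP/def2-SVP//B3LYP-D3(BJ)/def2-SVP moves the barrier, counted from the reactant at its lowest located minimum, by 0.8 kcal/mol, which counts as about the same, both in electronic energy in the gas phase. For the change of basis set, set against B3LYP-D3(BJ)/def2-SVP, B3LYP-D3(BJ)/def2-TZVP//B3LYP-D3(BJ)/def2-SVP moves the barrier, counted from the reactant at its lowest located minimum, by 0.7 kcal/mol, which counts as about the same, both in electronic energy in the gas phase. The remaining level differs in both names, and here set against B3LYP-D3(BJ)/def2-SVP, M06-2X/6-311+G(d,p)//B3LYP-D3(BJ)/def2-SVP moves the barrier, counted from the reactant at its lowest located minimum, by 0.5 kcal/mol, which counts as about the same, both in electronic energy in the gas phase.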